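The trifluoromethoxy member: `C[CH2:3][OH:5].CC(C)(OC(F)(F)F)[CH:1]=[O:8]>>C[CH:3]=[O:5].CC(C)(OC(F)(F)F)[CH2:1][OH:8]`. The methoxy member: `C[CH2:3][OH:5].COC(C)(C)[CH:1]=[O:8]>>C[CH:3]=[O:5].COC(C)(C)[CH2:1][OH:8]`.

The pair shown is made of two reactions of a single class: each time, from left to right as drawn, an uncatalysed transfer of two hydrogens from an alcohol to a carbonyl group.

Same in both members: ethanol on the left-hand side, acetaldehyde on the right-hand side, and one set of atom labels. In ethanol, C3 carries H3 and O5, and O5 carries H5. The second molecule on the left-hand side is an aldehyde: C1 is double-bonded to O8, and the carbon next to C1 bears two methyl groups and the changed group. On the right-hand side that molecule appears as a primary alcohol.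

For both members, the right-hand side has H3-C1 and H5-O8, which are absent on the left-hand side. H3-C3 and O5-H5 are gone. C3-O5 rises to a double bond, and C1-O8 drops to a single bond.

The one group changed: trifluoromethoxy in the trifluoromethoxy member, methoxy in the methoxy member, so three fluorines in one stand where three hydrogens stand in the other, all on the group's carbon. On both sides the group is bonded through its oxygen to the carbon next to C1. That puts it further off: on none of the atoms whose bonds change and next to none of them, with that one carbon between its oxygen and C1. Ethanol and acetaldehyde carry neither group.

The four reaction energies are electronic energies, computed at B3LYP-D3(BJ)/def2-SVP; the structures of reactants and products were optimised once, in the gas phase, and both media use them; for both members the reaction energy is taken between the separate, relaxed molecules of the two sides, right-hand side less left-hand side; lower means further towards the negative; at 1.0 kcal/mol or less apart, two reaction energies are too close to call.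

In the gas phase the trifluoromethoxy member shows a reaction energy of -4.6 kcal/mol, the methoxy member one of -4.2 kcal/mol; with a difference of 0.4 kcal/mol no lower member is named.

For the reaction energy in a conductor-like polarizable continuum model of acetonitrile the calculation returns -4.9 kcal/mol for the trifluoromethoxy member and -3.8 kcal/mol for the methoxy member, so that the trifluoromethoxy member lies 1.1 kcal/mol lower.

The difference, the methoxy member's reaction energy less the trifluoromethoxy member's, is what a formal exchange would cost or give: the methoxy member's reaction forwards together with the trifluoromethoxy member's backwards.

Between the gas phase and the conductor-like model of acetonitrile the shifts in reaction energy are -0.3 kcal/mol for the trifluoromethoxy member, +0.4 kcal/mol for the methoxy member; the difference between the two changes by 0.7 kcal/mol, from +0.4 kcal/mol to +1.1 kcal/mol.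

The count for this class covers 242 pairs built from 215 reactions: a pair's difference changes by a median of 0.5 kcal/mol, against 0.8 kcal/mol for a reaction energy alone, both as sizes; in eight pairs out of ten the change is 1.1 kcal/mol or less; of 153 pairs with a lower member in the gas phase, that member is still the lower in the conductor-like model of acetonitrile in 143, the other one in none, and the call is too close in 10; the pairs counted for the class include this pair.

Looking ahead to the next pair of this class, take the difference as it stands in the gas phase and use that value in the conductor-like model of acetonitrile: eight pairs out of ten stay within 1.1 kcal/mol; in 143 of the 153 ranked pairs the lower member stays the same; for a single reaction energy the median shift is 0.8 kcal/mol: above a difference's 0.5 kcal/mol, yet under twice that; whether the continuum model is right in itself, these counts do not say.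

For this pair the rule is off by 0.7 kcal/mol, a miss within the 1.1 kcal/mol that covers eight pairs in ten; no ranking can be given in the gas phase; in the conductor-like model of acetonitrile the trifluoromethoxy member is the lower.

How often such an estimate holds was counted on some computed cases of the class; for further cases it may hold less often.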